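Draw the two partners and look at what sits on the reacting atoms. In `Fc1ccccc1[C:2]#[N+:6][S-:9]` the carbon C2 carries an ortho-fluorophenyl ring and is triple-bonded to N6, and N6 carries the terminal sulfur S9, drawn with the negative charge while N6 has the positive one. In `C[C:8]#[C:4]Br` the triple bond runs between C4, which holds the bromine, and C8, which holds the methyl group. Each partner has two different ends, so the two can meet in two ways. Either way a five-membered ring closes, with the nitrogen bonded to the sulfur.

On the path named bromo-bearing carbon at carbon, C2-C4 forms and S9-C8 forms: `Fc1ccccc1[C:2]#[N+:6][S-:9].C[C:8]#[C:4]Br>>C[c:8]1[s:9][n:6][c:2](-c2ccccc2F)[c:4]1Br`. That puts the bromine on the ring carbon beside the aryl-bearing C2 and the methyl group on the ring carbon bonded to sulfur, giving `C[c:8]1[s:9][n:6][c:2](-c2ccccc2F)[c:4]1Br`. On the path named bromo-bearing carbon at sulfur, C2-C8 forms and S9-C4 forms: `Fc1ccccc1[C:2]#[N+:6][S-:9].C[C:8]#[C:4]Br>>C[c:8]1[c:2](-c2ccccc2F)[n:6][s:9][c:4]1Br`. There the bromine stands on the ring carbon bonded to sulfur and the methyl group beside the aryl-bearing C2, giving `Cc1c(-c2ccccc2F)nsc1Br`.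

What might a chemist read into these groups with no calculation at hand? The forecaster reasoned that S9 would be the soft, nucleophilic end of the dipole and that C2 would be its more electrophilic end. It thought, probably mistakenly, that the bromine would make C4 the more electrophilic alkyne carbon, and that the methyl group would leave C8 comparatively rich in electrons; a methyl group pushes π density towards the far carbon, so C4 is probably the richer one. From the polarity it had assumed, the forecaster argued that the natural match would be S9 to C4 and C2 to C8. It reasoned that bromine beside the aryl ring would cost more than methyl in that spot. The forecaster judged that methyl and bromine would not differ much in size, and that the alkyne would be only modestly polarized. The forecaster expected that the bromo-bearing carbon at sulfur path would have the lower barrier, and that the gap would be moderate.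

The level is ωB97M-V/def2-TZVP//B3LYP-D3(BJ)/def2-SVP in the gas phase and the energies are given in electronic energy, unless something else is named; a barrier is counted from the separated molecules. The blind forecast that the bromo-bearing carbon at sulfur path would have the lower barrier does not hold: the barrier in electronic energy above the separated molecules at ωB97M-V/def2-TZVP//B3LYP-D3(BJ)/def2-SVP in the gas phase on the bromo-bearing carbon at sulfur path, 14.3 kcal/mol, is higher than that on the bromo-bearing carbon at carbon path, 12.2 kcal/mol. On the size of the gap, the blind forecast of 2.0 kcal/mol for the gap by which the bromo-bearing carbon at sulfur path would lie below the other, both barriers taken in electronic energy above the separated molecules at ωB97M-V/def2-TZVP//B3LYP-D3(BJ)/def2-SVP in the gas phase, came out 4.1 kcal/mol too large.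

In the calculation, the bromo-bearing carbon at carbon path is favoured over the bromo-bearing carbon at sulfur path, of the paths computed, and the barrier in electronic energy above the separated molecules at ωB97M-V/def2-TZVP//B3LYP-D3(BJ)/def2-SVP in the gas phase of the bromo-bearing carbon at carbon path lies 2.1 kcal/mol below that of the bromo-bearing carbon at sulfur path. A second set of barriers sits beside these: the barrier in electronic energy above the separated molecules at B3LYP-D3(BJ)/def2-SVP in the gas phase on the bromo-bearing carbon at sulfur path, 10.5 kcal/mol, is higher than that on the bromo-bearing carbon at carbon path, 8.8 kcal/mol. Computed for the finished rings, the reaction energy in electronic energy between the separate, relaxed molecules of the two sides at ωB97M-V/def2-TZVP//B3LYP-D3(BJ)/def2-SVP in the gas phase on the bromo-bearing carbon at carbon path, -89.9 kcal/mol, is lower than that on the bromo-bearing carbon at sulfur path, -88.7 kcal/mol.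

Now to the transition states themselves. For what follows, by bond order is meant the Wiberg bond order in the IAO basis, by charge the IAO charge, at B3LYP-D3(BJ)/def2-SVP. The transition state is early in both paths. How far have the new bonds come? The mean share of their change in bond order that the two forming bonds have made at the transition state of the bromo-bearing carbon at sulfur path, 18%, and that at the transition state of the bromo-bearing carbon at carbon path, 18%, are about the same. Bond by bond, S9-C8 and C2-C4 are about equally far along at the transition state of the bromo-bearing carbon at carbon path, and at the transition state of the bromo-bearing carbon at sulfur path, S9-C4 and C2-C8 are about equally far along. As for how evenly the two new bonds are made, the synchronicity at the transition state of the bromo-bearing carbon at carbon path, 0.95, is larger than that at the transition state of the bromo-bearing carbon at sulfur path, 0.89.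

The charges give a further handle on the two structures. Atom by atom, the alkyne carbons show a charge of -0.25 e on C4 at the transition state of the bromo-bearing carbon at carbon path and a charge of -0.01 e on C8, beside a charge of 0.13 e on C2. The other path has a charge of -0.20 e on C4 at the transition state of the bromo-bearing carbon at sulfur path and a charge of -0.08 e on C8, beside a charge of 0.11 e on C2. For the sulfur itself, the charge on S9 at the transition state of the bromo-bearing carbon at carbon path, 0.03 e, is more negative than that at the transition state of the bromo-bearing carbon at sulfur path, 0.08 e.

Does the charge on S9 at the transition state go along with the barrier here?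

In this pair the lower barrier in electronic energy above the separated molecules at ωB97M-V/def2-TZVP//B3LYP-D3(BJ)/def2-SVP in the gas phase goes with the less positive charge on S9 at the transition state.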